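Let us stand at the reactant end, with both molecules still as drawn. On one side of the board we have `[CH-:4]=[NH2+:8]`, a two-atom skeleton in which C4 carries a formal negative charge and one hydrogen, and N8 carries a formal positive charge and two hydrogens. On the other side we have `C[CH:6](O)CN`. Its labelled carbon C6 bears four things: a methyl group, a hydroxyl group, an aminomethyl arm and the hydrogen H6. The product is `C[C:6](O)(CN)[CH2:4][NH2:8]`. We read the changes straight off these drawings. C6-H6 breaks. C4-H6 forms, and C6-C4 forms too. In the product, C4 stands between C6 and H6, so the small partner has inserted into what was a bond from carbon to hydrogen. C4, C6 and H6 make a three-membered ring of reacting atoms at the transition state, and N8 hangs outside that ring on C4.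

What do we want to know as we walk along? Where does the transition state lie on the path? Which of the changing bonds has come further there? How high is the top? And is there any resting place between the two ends?

Two conventions go up in the corner of the board before anything else. For the bonds, bond orders are Wiberg bond orders in the IAO basis and charges are IAO charges. For the energies, the level is B3LYP-D3(BJ)/def2-SVP in the gas phase and the energies are given in electronic energy, unless something else is named; a barrier is counted from the complex of the two partners.

Now we look at the triangle of C4, H6 and C6 at the start of the stretch, and we ask how the three distances stand. In the calculation, 1% into the stretch of the path in which the bonds change, the electronic energy at B3LYP-D3(BJ)/def2-SVP in the gas phase stands at 6.0 kcal/mol above the complex of the two partners; C4-H6 is 1.94 Å long (bond order 0.06), C6-C4 is 2.94 Å long (0.03), C6-H6 is 1.10 Å long (0.88).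

Next we go to the top, with our eyes on the same three bonds. As for its place, the transition state comes at 59% of the stretch of the path in which the bonds change. At that very point, 59% into the stretch of the path in which the bonds change, the electronic energy at B3LYP-D3(BJ)/def2-SVP in the gas phase stands at 24.0 kcal/mol above the complex of the two partners; C4-H6 is 1.20 Å long (bond order 0.67), C6-C4 is 2.36 Å long (0.45), C6-H6 is 1.50 Å long (0.27). Which changes have gone further there? For the hydrogen's new bond against the carbon-carbon bond, at the transition state, C6-C4 is less advanced than C4-H6. For the old bond to hydrogen, C6-H6 is further along than C6-C4 at the transition state. Weighing all the changes, judged by how far the bond changes have come, the transition state is late.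

The height of the top is what we ask next. The path's own level yields a 24.0 kcal/mol barrier in electronic energy above the complex of the two partners at B3LYP-D3(BJ)/def2-SVP in the gas phase. Right beside it we write the second value, a 30.5 kcal/mol barrier in electronic energy above the complex of the two partners at ωB97M-V/def2-TZVP//B3LYP-D3(BJ)/def2-SVP in the gas phase.

Is there a stop on the way across? On that point, the path has a single stage.

That leaves the product end. There we look at where H6 has ended up and at what remains to be closed between the two carbons. The computed path shows that 98% into the stretch of the path in which the bonds change, the electronic energy at B3LYP-D3(BJ)/def2-SVP in the gas phase stands at 22.6 kcal/mol below the complex of the two partners; C4-H6 is 1.10 Å long (bond order 0.96), C6-C4 is 2.00 Å long (0.78), C6-H6 is 2.50 Å long (0.00).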